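In `C[SiH:2](C)[CH2:5]/[CH:1]=[CH:6]/c1ccccc1>>C[SiH:2](C)[C@@H:6](c1ccccc1)[CH:1]=[CH2:5]`, the bond to be made is Si2-C6 and the bond to be broken is Si2-C5. The step drawn here, read from left to right, is a 1,3-silyl shift of an allylsilane. The reactant, `C[SiH:2](C)[CH2:5]/[CH:1]=[CH:6]/c1ccccc1`, is a neutral silane whose silicon atom Si2 bears two methyl groups, one hydrogen and the methylene carbon C5. C5 carries two hydrogens and is joined to C1. C1 carries one hydrogen and is joined by a double bond to C6, and C6 carries one hydrogen and a phenyl ring. That double bond is drawn trans, with C5 and the phenyl ring on opposite sides of it. The chain C5, C1, C6 is the three-carbon frame of the step: silicon stands at one end of it on the left of the arrow and at the other end on the right. Four bonds change. Si2-C6 forms, and Si2-C5 is lost. C5-C1 rises to a double bond, and C1-C6 drops to a single bond. The two methyl groups and the hydrogen stay on Si2, and the phenyl ring stays on C6 with its six-membered ring untouched. Silicon has four bonds in both structures, and each carbon of the frame keeps its hydrogens as drawn. The reactant as drawn has no stereocentre. New in the product, `[CH2:5]=[CH:1][C@H:6](c1ccccc1)[SiH:2](C)C`, are a terminal vinyl group, with C5 as its methylene end, and a silicon-carbon bond at C6. C6 now bears silicon, the phenyl ring, hydrogen and the vinyl group, four different substituents, and the product is drawn with one defined configuration at this stereocentre. Electronic energies in the gas phase, barriers from the reactant at its lowest located minimum; both levels on geometries from B3LYP-D3(BJ)/def2-SVP. This step's barrier reads 48.3 kcal/mol at B3LYP-D3(BJ)/def2-SVP and 47.2 kcal/mol at B3LYP-D3(BJ)/def2-TZVP, a move by -1.1 kcal/mol. In its class, 138 steps computed alike, the same change comes to -1.3 kcal/mol in the median and to between -1.6 kcal/mol and -0.9 kcal/mol in eight of ten: this step lies inside that span. What to allow for on a next step of this class computed alike: 0.4 kcal/mol around the barrier at B3LYP-D3(BJ)/def2-SVP with the class's median added, as in eight of ten or more of these steps. For this step the sum is 47.0 kcal/mol and the barrier at B3LYP-D3(BJ)/def2-TZVP 47.2 kcal/mol: 0.2 kcal/mol apart, within the allowance; with nothing added the two barriers lie 1.1 kcal/mol apart; this step is one of the 138 steps counted.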